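`CC(=O)N[c:5]1o[cH:8][cH:1][cH:3]1.c1coc(C[CH:4]=[O:2])c1`

The ring in which the bonds change holds six atoms, C8, C1, C3, C5, O2 and C4, and it arises in the reaction `CC(=O)N[c:5]1o[cH:8][cH:1][cH:3]1.c1coc(C[CH:4]=[O:2])c1>>CC(=O)N[C@:5]12O[C@H:8]([CH:1]=[CH:3]1)[C@H:4](Cc1ccco1)[O:2]2`. As drawn, from left to right, this step is a hetero-Diels-Alder reaction of a diene with a heterodienophile.

In the partner with the amide group, C5 carries the amide nitrogen and C8 carries a hydrogen, and these two carbons flank the oxygen of the five-membered ring. In the aldehyde partner, C4 and O2 are the carbon and the oxygen of the aldehyde group. Two bonds form, C8-C4 and C5-O2. C8-C1 and C3-C5 each drop to a single bond, C4-O2 drops to a single bond, and C1-C3 rises to a double bond. The transition state has the endo shape. How high is the barrier of this step, and can one number say it?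

A height needs a convention. In what follows, unless something else is named, an energy here is an electronic energy at ωB97M-V/def2-TZVP on geometries from B3LYP-D3(BJ)/def2-SVP in the gas phase and a barrier is counted from the separated molecules. The saddle point then carries a barrier that comes to 16.7 kcal/mol above the separated molecules, in electronic energy at ωB97M-V/def2-TZVP//B3LYP-D3(BJ)/def2-SVP in the gas phase.

What becomes of this figure when the kind of energy changes? Next comes a barrier that comes to 19.0 kcal/mol above the separated molecules, in electronic energy with zero-point energy at ωB97M-V/def2-TZVP//B3LYP-D3(BJ)/def2-SVP in the gas phase. Then the step shows a barrier that comes to 17.8 kcal/mol above the separated molecules, in enthalpy at ωB97M-V/def2-TZVP//B3LYP-D3(BJ)/def2-SVP in the gas phase. The free energy of activation is the difference in Gibbs free energy between the transition state and the reactants in their chosen standard state. Here the step shows a barrier that comes to 34.5 kcal/mol above the separated molecules, in free energy (harmonic, 1 atm) at ωB97M-V/def2-TZVP//B3LYP-D3(BJ)/def2-SVP in the gas phase. Another treatment of the low modes gives a barrier that comes to 34.5 kcal/mol above the separated molecules, in free energy (low modes after Grimme, 1 atm) at ωB97M-V/def2-TZVP//B3LYP-D3(BJ)/def2-SVP in the gas phase. A change of standard state gives a barrier that comes to 32.6 kcal/mol above the separated molecules, in free energy (harmonic, 1 M) at ωB97M-V/def2-TZVP//B3LYP-D3(BJ)/def2-SVP in the gas phase. Both changes at once give a barrier that comes to 32.6 kcal/mol above the separated molecules, in free energy (low modes after Grimme, 1 M) at ωB97M-V/def2-TZVP//B3LYP-D3(BJ)/def2-SVP in the gas phase.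

So far every count has started from the separated molecules. The two partners also form a complex, and that complex offers a second zero. Where does the saddle point stand from there? The step shows a barrier that comes to 22.8 kcal/mol above the complex of the two partners, in electronic energy at ωB97M-V/def2-TZVP//B3LYP-D3(BJ)/def2-SVP in the gas phase. The same zero carries a barrier that comes to 25.9 kcal/mol above the complex of the two partners, in free energy (low modes after Grimme, 1 atm) at ωB97M-V/def2-TZVP//B3LYP-D3(BJ)/def2-SVP in the gas phase, and beside it stands a barrier that comes to 25.9 kcal/mol above the complex of the two partners, in free energy (low modes after Grimme, 1 M) at ωB97M-V/def2-TZVP//B3LYP-D3(BJ)/def2-SVP in the gas phase.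

How far apart do the two zeros themselves lie? Counted from the complex of the two partners the barrier in electronic energy at B3LYP-D3(BJ)/def2-SVP in the gas phase is 8.1 kcal/mol higher than counted from the separated molecules. The depth of the complex is no sharp number here: in a double-zeta basis close partners borrow each other's basis functions, and that lowers both the complex and the transition state by a few kcal/mol against the separated molecules.

Where does the step lead? It ends at `CC(=O)N[C@@:5]12[CH:3]=[CH:1][C@@H:8](O1)[C@H:4](Cc1ccco1)[O:2]2`, with the new bonds C8-C4 and C5-O2 in place. This path has a reaction energy that comes to 5.3 kcal/mol between the minima at the two ends of the path, in electronic energy at ωB97M-V/def2-TZVP//B3LYP-D3(BJ)/def2-SVP in the gas phase. It also has a reaction energy that comes to 12.6 kcal/mol between the minima at the two ends of the path, in electronic energy at B3LYP-D3(BJ)/def2-SVP in the gas phase.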